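The bonds that have to be made in `[CH:9]#[N+:8][NH-:2].CS(=O)(=O)[C:7](C)=[CH2:6]>>CS(=O)(=O)[C@:7]1(C)[NH:2][N:8]=[CH:9][CH2:6]1` are C9-C6 and N2-C7. The step drawn here, read from left to right, is a 1,3-dipolar cycloaddition of a nitrile imine to an alkene.

The nitrile imine, `[CH:9]#[N+:8][NH-:2]`, is a chain of three heavy atoms, C9, N8 and N2. C9 carries one hydrogen and is drawn with a triple bond to N8. N8 carries a formal positive charge and bears no hydrogen. N2 carries a formal negative charge and one hydrogen. These two hydrogens are the only substituents on the chain.

The alkene, `[CH2:6]=[C:7](C)S(C)(=O)=O`, has its double bond between C6 and C7. C6 is a methylene end with two hydrogens. C7 carries no hydrogen: it bears a methyl group and a methylsulfonyl group, attached through sulfur, and that sulfur carries two oxygens and a second methyl group.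

The new bonds join the ends of the two molecules in one orientation. C9, the carbon end of the nitrile imine, joins the methylene end C6. N2, its nitrogen end, joins C7, the carbon with the two substituents. C6-C7 drops to a single bond, and C9-N8 drops from a triple to a double bond. N8-N2 is drawn as a single bond on both sides of the arrow. No bond is drawn as breaking, and no hydrogen changes its atom.

The product, `C[C@:7]1(S(C)(=O)=O)[CH2:6][CH:9]=[N:8][NH:2]1`, has a new five-membered ring of C7, N2, N8, C9 and C6, and carries no formal charge on N8 or N2. C7 is a drawn stereocentre bearing the methyl group, the methylsulfonyl group, N2 and C6.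

Gas phase, electronic energies, barriers from the complex of the two partners; the geometries come from B3LYP-D3(BJ)/def2-SVP. A complex of the two molecules lies 11.6 kcal/mol below them at B3LYP-D3(BJ)/def2-SVP, and the saddle point 3.4 kcal/mol below them: counted from the separated molecules the barrier would be negative, so the barriers here count from the complex. One caution: in a basis of this size each partner borrows the other's basis functions once the two are close, which lowers the complex and the transition state by a few kcal/mol against the separated molecules (basis-set superposition). +0.5 kcal/mol: by so much this step's barrier moves from B3LYP-D3(BJ)/def2-SVP, 8.2 kcal/mol, to B3LYP-D3(BJ)/def2-TZVP, 8.7 kcal/mol. Eight of ten of the 285 steps of its class computed alike show a move between +0.1 kcal/mol and +1.5 kcal/mol, with a median of +0.7 kcal/mol: this step lies inside that span. Add the class's median to a barrier at B3LYP-D3(BJ)/def2-SVP: in eight of ten or more of these steps the sum lay within 0.8 kcal/mol of the barrier at B3LYP-D3(BJ)/def2-TZVP; on a next step of the class allow for as much. On this step itself 8.2 kcal/mol with the median added gives 8.9 kcal/mol, 0.2 kcal/mol from the 8.7 kcal/mol at B3LYP-D3(BJ)/def2-TZVP: within that allowance; taken as it is, the barrier at B3LYP-D3(BJ)/def2-SVP misses that at B3LYP-D3(BJ)/def2-TZVP by 0.5 kcal/mol; this step is itself among the 285 steps counted.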